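`CN(C)C(=O)[C:13]1=[CH:5][CH:4]=[CH:12][CH2:3][CH2:8]1.[CH2:6]=[CH2:10]`

Start with what the drawing carries: a dimethylamide group on ring carbon C13 and, next to it on the ring, the saturated carbon C8. The reaction as drawn: `CN(C)C(=O)[C:13]1=[CH:5][CH:4]=[CH:12][CH2:3][CH2:8]1.[CH2:6]=[CH2:10]>>CN(C)C(=O)[c:13]1[cH:5][cH:4][cH:12][cH:3][cH:8]1.[CH3:6][CH3:10]`. As drawn, from left to right, this step is a transfer of two hydrogens from a dihydroarene to an alkene, drawn as one step.

The dihydroarene is a six-membered carbon ring, and going round it the atoms run C13, C5, C4, C12, C3, C8 and back to C13. C13 holds the amide carbonyl carbon and carries a ring double bond to C5. C5 is joined by a single bond to C4, and C4 carries the second ring double bond to C12. C5, C4 and C12 bear one hydrogen each. C3 and C8 are the two saturated ring carbons, bonded to each other, each with two hydrogens: H3 is the one that moves from C3, H8 the one that moves from C8. C8 is the reacting carbon that neighbours the amide-bearing C13, and C3 has C12 as its ring neighbour. The alkene is ethene: C6 and C10 are two methylene ends joined by a double bond, each bearing two hydrogens.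

Two bonds break, H3-C3 and C8-H8, and two form, H3-C6 and H8-C10. C6-C10 drops to a single bond. In the ring, C3-C8, C3-C12, C8-C13 and C5-C4 gain double-bond character, and C13-C5 and C4-C12 lose double-bond character. The products are a benzene ring with the dimethylamide group on C13 and one hydrogen on each of the other five ring carbons, and ethane, with the former H3 on C6 and the former H8 on C10.

In this class two molecules meet at the saddle point; level, geometries and harmonic frequencies: B3LYP-D3(BJ)/def2-SVP, gas phase; both barriers count from the separated molecules. Added here is the change in zero-point energy, the energy that a molecule's vibrations keep even at absolute zero. 21.4 kcal/mol in electronic energy, 19.1 kcal/mol with zero-point energy: a correction of -2.3 kcal/mol. 33 reactions of the class are counted: their median correction is -3.2 kcal/mol, and four of five run from -3.5 kcal/mol to -2.4 kcal/mol. What to try on a further reaction of the class: take off 3.2 kcal/mol, allow a margin of 0.8 kcal/mol; at least four cases in five stayed inside that. Here: 18.2 kcal/mol with the median correction, 19.1 kcal/mol by the calculation: 0.9 kcal/mol apart, outside the margin.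

How often such an estimate holds was counted on some computed cases of the class; for further cases it may hold less often.

With the geometries unchanged, a better level, ωB97M-V/def2-TZVP, gives this step an electronic barrier of 32.9 kcal/mol.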